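`C[N-:3][N+:2]#[C:9]C(F)(F)F.CC(C)[C:1]#[CH:8]`

Five atoms make up the ring in which the bonds change at the saddle point: N3, N2 and C9 from one molecule, C8 and C1 from the other, in `C[N-:3][N+:2]#[C:9]C(F)(F)F.CC(C)[C:1]#[CH:8]>>CC(C)[c:1]1[c:9](C(F)(F)F)[n:2][n:3](C)[cH:8]1`. The step drawn here, read from left to right, is a 1,3-dipolar cycloaddition of a nitrile imine to an alkyne. The nitrile imine `C[N-:3][N+:2]#[C:9]C(F)(F)F` is an open chain with three reacting atoms. N3 bears a methyl group and the formal negative charge. N2, the central atom, bears the formal positive charge and has no substituent. C9 bears a trifluoromethyl group and is joined to N2 by a triple bond as drawn, while N2 and N3 are joined by a single bond. The alkyne `[CH:8]#[C:1]C(C)C` has its triple bond between C1 and C8. C1, the internal carbon, bears an isopropyl group; C8, the terminal carbon, bears a hydrogen atom. Two bonds form, each joining an end of one molecule to an end of the other. C9-C1 links the carbon of the nitrile imine to the substituted carbon of the alkyne, and N3-C8 links the methylated nitrogen to the terminal carbon of the alkyne. The drawn reactants have triple bonds at C9-N2 and C1-C8; in a Kekulé form of the product each of these two is a double bond. The product `CC(C)[c:1]1[cH:8][n:3](C)[n:2][c:9]1C(F)(F)F` is a neutral ring of three carbons and two adjacent nitrogens, with C9-C1 and N3-C8 as its new bonds. In it the carbons that bear the trifluoromethyl and isopropyl groups are neighbours, N3 keeps its methyl group, C8 keeps its hydrogen atom, and N2 has no substituent. In this class two molecules meet at the saddle point; level, geometries and harmonic frequencies: B3LYP-D3(BJ)/def2-SVP; ideal gases, 298.15 K, 1 atm each; barriers count from the separated molecules. A Gibbs free energy of activation adds to the electronic barrier the changes in zero-point energy, thermal enthalpy and, times minus the temperature, entropy. This reaction's barrier: 3.5 kcal/mol in electronic energy, 17.8 kcal/mol in free energy; the correction is +14.3 kcal/mol. By itself the entropy term is +13.9 kcal/mol: two molecules that moved freely are one unit at the saddle point, and that motion is now vibration. Over 108 counted reactions of the class: a median of +12.3 kcal/mol, +11.3 kcal/mol to +13.9 kcal/mol for four in five; here it lies over that range. What to try on a further reaction of the class: add 12.3 kcal/mol, allow a margin of 1.6 kcal/mol; at least four cases in five stayed inside that. 3.5 kcal/mol plus 12.3 kcal/mol makes 15.8 kcal/mol; computed: 17.8 kcal/mol; the gap, 2.0 kcal/mol, lies outside the margin.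

How often such an estimate holds was counted on some computed cases of the class; for further cases it may hold less often.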